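Before any energy, I look at what hangs on the reacting atoms. In `CC[C:5]#[N+:3][O-:6]` the carbon C5 carries an ethyl group and is triply bonded to N3, which bears the positive charge and holds O6, the negative end. In `COC[C:1](C)=[CH2:7]` the alkene carbon C1 carries a methyl group and a methoxymethyl group, and its partner C7 is a bare methylene end.

The reaction as drawn is `CC[C:5]#[N+:3][O-:6].COC[C:1](C)=[CH2:7]>>CC[C:5]1=[N:3][O:6][C@:1](C)(COC)[CH2:7]1`. The step drawn here, read from left to right, is a 1,3-dipolar cycloaddition of a nitrile oxide to an alkene. C5-C7 forms, O6-C1 forms, C5-N3 drops from a triple to a double bond, and C7-C1 drops to a single bond. The product is a ring of five atoms, with the methyl and methoxymethyl groups both on C1.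

How high is the climb to the saddle point of this step? And when a colleague quotes me "the barrier", which number am I getting?

The setting, unless another is named: electronic energy, ωB97M-V/def2-TZVP//B3LYP-D3(BJ)/def2-SVP, the gas phase, with a barrier measured from the separated molecules. On that footing, the calculation finds a barrier that comes to 13.1 kcal/mol in electronic energy above the separated molecules at ωB97M-V/def2-TZVP//B3LYP-D3(BJ)/def2-SVP in the gas phase.

A molecule keeps vibrating even when it is as cold as it can get, and that leftover motion carries a price of its own. With that motion counted, the saddle point stands at a barrier that comes to 13.7 kcal/mol in electronic energy with zero-point energy above the separated molecules at ωB97M-V/def2-TZVP//B3LYP-D3(BJ)/def2-SVP in the gas phase. Enthalpy comes next, with a barrier that comes to 13.4 kcal/mol in enthalpy above the separated molecules at ωB97M-V/def2-TZVP//B3LYP-D3(BJ)/def2-SVP in the gas phase. Free energy brings a barrier that comes to 25.9 kcal/mol in free energy (harmonic, 1 atm) above the separated molecules at ωB97M-V/def2-TZVP//B3LYP-D3(BJ)/def2-SVP in the gas phase. A different handling of the low modes brings a barrier that comes to 26.8 kcal/mol in free energy (low modes after Grimme, 1 atm) above the separated molecules at ωB97M-V/def2-TZVP//B3LYP-D3(BJ)/def2-SVP in the gas phase. Changing the standard state instead brings a barrier that comes to 24.0 kcal/mol in free energy (harmonic, 1 M) above the separated molecules at ωB97M-V/def2-TZVP//B3LYP-D3(BJ)/def2-SVP in the gas phase. With both changes in place, the calculation has a barrier that comes to 24.9 kcal/mol in free energy (low modes after Grimme, 1 M) above the separated molecules at ωB97M-V/def2-TZVP//B3LYP-D3(BJ)/def2-SVP in the gas phase.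

Now I hold the structures still and change the method. Keeping the structures of the saddle point and of the minima on both sides as B3LYP-D3(BJ)/def2-SVP gave them, the barrier in electronic energy above the separated molecules in the gas phase is 8.4 kcal/mol at B3LYP-D3(BJ)/def2-SVP, 14.0 kcal/mol at B3LYP/6-31G(d), 13.3 kcal/mol at ωB97X-D/6-311+G(d,p) and 13.1 kcal/mol at ωB97M-V/def2-TZVP. Each of the other methods can be set against the one that made the geometries. For the older functional, with B3LYP-D3(BJ)/def2-SVP as the reference, B3LYP/6-31G(d)//B3LYP-D3(BJ)/def2-SVP gives a barrier, counted from the separated molecules, that is 5.6 kcal/mol higher, in electronic energy in the gas phase. For the range-separated one, with B3LYP-D3(BJ)/def2-SVP as the reference, ωB97X-D/6-311+G(d,p)//B3LYP-D3(BJ)/def2-SVP gives a barrier, counted from the separated molecules, that is 4.9 kcal/mol higher, in electronic energy in the gas phase.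

Last, the molecules get a continuum around them, with two solvents and two models for each. For the first solvent, at B3LYP-D3(BJ)/def2-SVP, in electronic energy, a conductor-like polarizable continuum model of acetonitrile in place of the gas phase raises the barrier, counted from the separated molecules, by 1.5 kcal/mol, and at B3LYP-D3(BJ)/def2-SVP, in electronic energy, the SMD (solvation model based on density) continuum model of acetonitrile in place of the gas phase raises the barrier, counted from the separated molecules, by 1.4 kcal/mol. For the second solvent, at B3LYP-D3(BJ)/def2-SVP, in electronic energy, a conductor-like polarizable continuum model of toluene in place of the gas phase moves the barrier, counted from the separated molecules, by 0.9 kcal/mol: the two values count as about the same, and at B3LYP-D3(BJ)/def2-SVP, in electronic energy, the SMD (solvation model based on density) continuum model of toluene in place of the gas phase raises the barrier, counted from the separated molecules, by 1.4 kcal/mol.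

That leaves where the step leads. The step has a reaction energy of -36.9 kcal/mol in electronic energy between the minima at the two ends of the path at B3LYP-D3(BJ)/def2-SVP in the gas phase. The same step has a reaction energy of -45.0 kcal/mol in electronic energy between the minima at the two ends of the path at ωB97M-V/def2-TZVP//B3LYP-D3(BJ)/def2-SVP in the gas phase.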